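`C[C:9](=[O:6])[C:1](C1OCCO1)=[C:8]=[O:4].FC(F)(F)[CH:3]=[O:5]`

Study notes, one step. Start with the drawing. C9 carries a methyl group and the carbonyl oxygen O6. Its neighbour C1 carries a five-membered ring with two oxygens and is double-bonded to C8, the ketene carbon, which holds O4. In the other partner, C3 carries a trifluoromethyl group and a hydrogen and is double-bonded to O5. The reaction as drawn: `C[C:9](=[O:6])[C:1](C1OCCO1)=[C:8]=[O:4].FC(F)(F)[CH:3]=[O:5]>>C[C:9]1=[C:1](C2OCCO2)[C:8](=[O:4])[O:5][C@@H:3](C(F)(F)F)[O:6]1`. As drawn, from left to right, this step is a [4+2] cycloaddition of an alpha-oxoketene with a carbonyl compound to a 1,3-dioxin-4-one. Two bonds form, O6-C3 and C8-O5. Reading the drawing, C9-C1 rises to a double bond, while O6-C9, C1-C8 and C3-O5 each drop to a single bond. The ring of the product has six members.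

What would one expect from these structures alone? The forecaster reasoned that C8 would be an exceptionally hard electrophile with its acyl group attached. It thought that O6 would be a modest nucleophile. The forecaster argued that the trifluoromethyl group would make O5 a poorer donor, but that the lone pair of O5 should still find C8 an easy target. From the structures one would expect O5 to reach C8 first, and O6 should close onto C3 only afterwards. The change in C8-O5 would thus come before the change in O6-C3. The forecaster reasoned that charge would be stabilised at both ends of the half-formed adduct, and that the surface should flatten into a zwitterion-like region behind the saddle. A path in two stages should result from this. The forecaster judged that the acyl group and the electron-poor aldehyde would both lower the barrier. It concluded that the transition state would sit at a central position, with one bond advanced and the other barely started.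

Now along the path. What follows is electronic energy at B3LYP-D3(BJ)/def2-SVP in the gas phase wherever nothing else is named, with each barrier counted from the complex of the two partners. Bond orders are Wiberg bond orders in the IAO basis and charges are IAO charges. Where does the transition state lie? The transition state comes at 41% of the stretch of the path in which the bonds change. The blind forecast that the transition state would be central does not hold: judged by how far the bond changes have come, the transition state is early. The bonds to read at that spot are O6-C3 and C8-O5. 41% into the stretch of the path in which the bonds change, the electronic energy at B3LYP-D3(BJ)/def2-SVP in the gas phase stands at 7.8 kcal/mol above the complex of the two partners; O6-C3 is 1.92 Å long (bond order 0.34), C8-O5 is 2.11 Å long (0.20). For the climb, the saddle point stands at a barrier of 7.8 kcal/mol in electronic energy above the complex of the two partners at B3LYP-D3(BJ)/def2-SVP in the gas phase. Next to it comes a barrier of 10.3 kcal/mol in electronic energy above the complex of the two partners at ωB97M-V/def2-TZVP//B3LYP-D3(BJ)/def2-SVP in the gas phase. The blind forecast of 12.0 kcal/mol for the barrier in electronic energy above the complex of the two partners at B3LYP-D3(BJ)/def2-SVP in the gas phase lies 4.2 kcal/mol over the calculated value.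

Do the two new bonds change together or one after the other? The blind forecast that C8-O5 would change before O6-C3 along the path is one that the numbers lean against: at the transition state they put O6-C3 ahead, though not by enough on every measure for a firm call. On the shape of the path, the forecast that the path would run in two stages does not hold: along the path the bonds change in one stage.

The next stop again concerns O6-C3 and C8-O5. 99% into the stretch of the path in which the bonds change, the electronic energy at B3LYP-D3(BJ)/def2-SVP in the gas phase stands at 16.6 kcal/mol below the complex of the two partners; O6-C3 is 1.43 Å long (bond order 0.91), C8-O5 is 1.42 Å long (0.90). At 99% of that stretch the path is not yet at its end: the energy there lies 7.0 kcal/mol above the minimum at the product end of the path. The calculation gives a reaction energy of -23.6 kcal/mol in electronic energy between the minima at the two ends of the path at B3LYP-D3(BJ)/def2-SVP in the gas phase.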